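Question: for the ring closure `c1cncc(/[C:4](=[CH:3]/[CH:7]=[CH2:6])[CH:9]=[CH2:1])c1>>c1cncc([C:4]2=[CH:9][CH2:1][CH2:6][CH:7]=[CH:3]2)c1`, how high is the barrier at each level of theory applied to it, and by how much does each differ from the value at the level of the geometries?

Answer. Read from the drawn structures, one bond has to be made: C6-C1 forms between the two terminal methylene carbons of the reactant `c1cncc(/[C:4](=[CH:3]/[CH:7]=[CH2:6])[CH:9]=[CH2:1])c1`. No bond breaks. The three double bonds give way to new ones. C6-C7 drops to a single bond, C3-C4 drops to a single bond, and C9-C1 drops to a single bond. In exchange, C7-C3 rises to a double bond and C4-C9 rises to a double bond. The product `c1cncc([C:4]2=[CH:9][CH2:1][CH2:6][CH:7]=[CH:3]2)c1` holds a six-membered carbon ring with two double bonds in it. The pyridyl group stays on C4 throughout and takes no part in the list of changing bonds.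

The saddle point and the minima on both sides of it were optimised at B3LYP-D3(BJ)/def2-SVP in the gas phase; every other level is a single point on those structures. Two things are open. How high is the barrier at each level? What does each level make of the reaction energy?

On the convention: what follows is electronic energy at B3LYP-D3(BJ)/def2-SVP in the gas phase wherever nothing else is named, with each barrier counted from the reactant at its lowest located minimum.

Taking the levels in the order of their names, the barrier in electronic energy above the reactant at its lowest located minimum in the gas phase, always with the saddle point and the minima on both sides as optimised at B3LYP-D3(BJ)/def2-SVP, comes to 26.5 kcal/mol at B3LYP-D3(BJ)/def2-SVP, 27.8 kcal/mol at B3LYP/6-31G(d), 29.1 kcal/mol at ωB97M-V/def2-TZVP, 29.1 kcal/mol at ωB97X-D/6-311+G(d,p) and 28.2 kcal/mol at ωB97X-D/def2-SVP.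

Now the reaction energies, in the same order. At the level of the geometries the closure comes with a -18.7 kcal/mol reaction energy in electronic energy between the separate, relaxed molecules of the two sides at B3LYP-D3(BJ)/def2-SVP in the gas phase. The second level yields a -17.9 kcal/mol reaction energy in electronic energy between the separate, relaxed molecules of the two sides at B3LYP/6-31G(d)//B3LYP-D3(BJ)/def2-SVP in the gas phase. Next stands a -21.0 kcal/mol reaction energy in electronic energy between the separate, relaxed molecules of the two sides at ωB97M-V/def2-TZVP//B3LYP-D3(BJ)/def2-SVP in the gas phase. Then comes a -21.1 kcal/mol reaction energy in electronic energy between the separate, relaxed molecules of the two sides at ωB97X-D/6-311+G(d,p)//B3LYP-D3(BJ)/def2-SVP in the gas phase. The remaining single point has a -24.0 kcal/mol reaction energy in electronic energy between the separate, relaxed molecules of the two sides at ωB97X-D/def2-SVP//B3LYP-D3(BJ)/def2-SVP in the gas phase.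

What remains are the shifts of the barrier against the level of the geometries. In electronic energy in the gas phase, the change from B3LYP-D3(BJ)/def2-SVP to B3LYP/6-31G(d)//B3LYP-D3(BJ)/def2-SVP raises the barrier, counted from the reactant at its lowest located minimum, by 1.3 kcal/mol. In electronic energy in the gas phase, the change from B3LYP-D3(BJ)/def2-SVP to ωB97M-V/def2-TZVP//B3LYP-D3(BJ)/def2-SVP raises the barrier, counted from the reactant at its lowest located minimum, by 2.6 kcal/mol. In electronic energy in the gas phase, the change from B3LYP-D3(BJ)/def2-SVP to ωB97X-D/6-311+G(d,p)//B3LYP-D3(BJ)/def2-SVP raises the barrier, counted from the reactant at its lowest located minimum, by 2.6 kcal/mol. In electronic energy in the gas phase, the change from B3LYP-D3(BJ)/def2-SVP to ωB97X-D/def2-SVP//B3LYP-D3(BJ)/def2-SVP raises the barrier, counted from the reactant at its lowest located minimum, by 1.7 kcal/mol.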